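`Br[C:5]([CH:9]=[CH2:4])=[CH2:6].O=C1OC[CH:3]=[CH:2]1>>O=C1OC[C@@H:3]2[CH2:6][C:5](Br)=[CH:9][CH2:4][C@H:2]12`

`C[C:5]([CH:9]=[CH2:4])=[CH2:6].O=C1OC[CH:3]=[CH:2]1>>C[C:5]1=[CH:9][CH2:4][C@H:2]2C(=O)OC[C@H:3]2[CH2:6]1`

The two reactions drawn here belong to one class: read from left to right, each is a Diels-Alder reaction.

The bromo member and the methyl member share one partner: a five-membered cyclic ester whose ring holds the double bond C2-C3. C2 stands next to the carbonyl carbon, and C3 stands next to the ring's methylene group, which sits on the ring oxygen. Each member also has a four-carbon diene, with the chain C4, C9, C5, C6 and double bonds at C4-C9 and C5-C6. In both reactions, two bonds form: C4-C2 joins one end of the diene to C2, and C6-C3 joins the other end to C3. C2-C3, C4-C9 and C5-C6 each drop to a single bond, and C9-C5 rises to a double bond. The one group changed sits on C5: a bromine atom in the bromo member, a methyl group in the methyl member. C5 is an inner carbon of the diene. It takes on no new bond itself, and it stands right next to C6, which does. Each product has a new six-membered ring of C2, C3, C6, C5, C9 and C4, sharing C2-C3 with the five-membered cyclic ester. The new ring has its double bond at C9-C5, with the varied group on C5.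

Two barriers that lie 1.0 kcal/mol or less apart count as too close to call; both members' barriers are counted from the separated molecules; electronic energy and the gas phase hold for every barrier here; the geometries come from B3LYP-D3(BJ)/def2-SVP for both levels.

The bromo member comes to a barrier of 13.7 kcal/mol at B3LYP-D3(BJ)/def2-SVP, the methyl member to one of 14.7 kcal/mol; at 1.0 kcal/mol apart the two are too close to call.

At ωB97M-V/def2-TZVP, the bromo member has a barrier of 20.2 kcal/mol and the methyl member one of 21.3 kcal/mol, a gap of 1.1 kcal/mol with the bromo member as the lower.

The bromo member's barrier moves by +6.5 kcal/mol from B3LYP-D3(BJ)/def2-SVP to ωB97M-V/def2-TZVP, the methyl member's by +6.6 kcal/mol; with its sign, as the methyl member's barrier less the bromo member's, the gap reads +1.0 kcal/mol and then +1.1 kcal/mol: a move of 0.1 kcal/mol.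

Taking the counted pairs of the class together, 3,504 pairs of 3,747 reactions, a single barrier moves by a median of 6.8 kcal/mol, the gap of a pair by a median of 0.4 kcal/mol, signs left aside; eight of ten gaps keep within 0.8 kcal/mol; 2,050 of the pairs have a gap that is called at B3LYP-D3(BJ)/def2-SVP: at ωB97M-V/def2-TZVP the order is kept in 1,708 of these, turned round in 3 and too close to call in 339; this pair is one of those counted.

For a further pair of this class, carry the gap over from B3LYP-D3(BJ)/def2-SVP to ωB97M-V/def2-TZVP unchanged and allow 0.8 kcal/mol, which covers eight cases of ten; the barriers themselves move at least twice as far: 6.8 kcal/mol in the median against 0.4 kcal/mol; the 0.8 kcal/mol comes from the spread of the gaps' moves and holds nothing of the error of either level.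

Here the gap moves by 0.1 kcal/mol and so lies within the 0.8 kcal/mol that eight of ten keep; too close to call at B3LYP-D3(BJ)/def2-SVP, the pair's order is called at ωB97M-V/def2-TZVP: the bromo member has the lower barrier.

How often such an estimate holds was counted on some computed cases of the class; for further cases it may hold less often.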